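Which bonds have to be made and broken in `O=[S@@:8]1[O:6][CH2:9][CH:5]=[CH:7][C@H:2]1C1CC1>>O=[S:8]=[O:6].C1CC1/[CH:2]=[CH:7]\[CH:5]=[CH2:9]`?

The step drawn here, read from left to right, is a retro-hetero-Diels-Alder loss of sulfur dioxide from a sultine to a diene.

Two bonds break, C2-S8 and C9-O6, and no new bond joins two atoms that were apart in the reactant.

What does the reactant look like around these bonds? The sultine `O=[S@@:8]1[O:6][CH2:9][CH:5]=[CH:7][C@H:2]1C1CC1` is a six-membered ring that runs through S8, O6, C9, C5, C7 and C2. S8 carries a further oxygen by a double bond outside the ring, and it is a stereocentre. O6 is linked to the methylene carbon C9, and C5 and C7 share the ring's double bond.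

What sits at the carbons? C2, also a stereocentre, carries a hydrogen and the cyclopropyl group. C5 and C7 carry one hydrogen each.

What is new in the products? O6-S8 rises to a double bond in sulfur dioxide, `O=S=O`. C7-C5 drops to a single bond, and C2-C7 and C5-C9 each rise to a double bond. The diene `[CH2:9]=[CH:5]/[CH:7]=[CH:2]\C1CC1` has C9 as its methylene end, and C2 bears the cyclopropyl group on the same side of C2-C7 as C5.

The two barriers told here count from the reactant at its lowest located minimum; in this class one molecule passes through the saddle point; all at B3LYP-D3(BJ)/def2-SVP in the gas phase, the geometries and harmonic frequencies too. This step's numbers are for its endo transition state.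

A barrier with zero-point energy is the electronic barrier plus the change in the energy that vibrations retain at absolute zero.

This step's barrier: 24.3 kcal/mol in electronic energy, 22.5 kcal/mol with zero-point energy; the correction is -1.8 kcal/mol.

Counted over 324 of the class's steps, the correction has a median of -1.7 kcal/mol; the middle four fifths reach from -1.9 kcal/mol to -1.5 kcal/mol; the step told here lies inside that range.

An estimate for a further step of the class: its electronic barrier with 1.7 kcal/mol taken off, give or take 0.2 kcal/mol; at least four counted steps in five bear that out.

On this step the rule predicts 22.6 kcal/mol, the calculation finds 22.5 kcal/mol, 0.1 kcal/mol away, inside the margin.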